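`C/[N:1]=[N+:3](\C)[N-:7]C(=O)CC#N.Br[C:8]#[CH:2]>>C[N:1]1[N:3](C)[N:7](C(=O)CC#N)[C:8](Br)=[CH:2]1`

`C/[N:1]=[N+:3](\C)[N-:7]C(=O)CC#N.C[C:8]#[CH:2]>>C[N:1]1[N:3](C)[N:7](C(=O)CC#N)[C:8](C)=[CH:2]1`

Read from left to right, both reactions drawn here are of one class: each is a 1,3-dipolar cycloaddition of an azimine to an alkyne.

The two structures differ at one position, the group on C8 of the alkyne: a bromine atom in the bromo member, a methyl group in the methyl member. The other partner is one and the same molecule in both reactions, an azimine built on a chain of three nitrogen atoms, N1, N3 and N7. N1 bears a methyl group and is drawn with a double bond to N3. N3 bears a second methyl group and a formal positive charge. N7 bears a formal negative charge and a cyanoacetyl group, joined through its carbonyl carbon. The alkyne is terminal: C2 bears a hydrogen atom and is triply bonded to C8. In both members two bonds form, N1-C2 and N7-C8, and the drawing has no bond that breaks. N1-N3 drops to a single bond, and C2-C8 becomes a double bond. C8 gains a bond in this step, and the changed group sits directly on it. Each product is a neutral five-membered ring of N1, N3, N7, C8 and C2, with methyl groups on N1 and N3, the cyanoacetyl group on N7, and the changed group on C8.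

Gaps of 1.0 kcal/mol or less are left uncalled; for either member a barrier is the height above the separated molecules; the kind of energy and the medium stay the same throughout: electronic energy, in the gas phase; both levels use one set of geometries, optimised at B3LYP-D3(BJ)/def2-SVP.

At B3LYP/def2-SVP the barrier is 15.4 kcal/mol for the bromo member and 13.2 kcal/mol for the methyl member: the methyl member has the lower barrier, by 2.2 kcal/mol.

The barriers at B3LYP-D3(BJ)/def2-SVP are 7.6 kcal/mol for the bromo member and 5.8 kcal/mol for the methyl member; the gap is 1.8 kcal/mol, and the lower barrier is the methyl member's.

Going from B3LYP/def2-SVP to B3LYP-D3(BJ)/def2-SVP, the barrier of the bromo member moves by -7.8 kcal/mol, that of the methyl member by -7.4 kcal/mol; the methyl member's barrier less the bromo member's makes a gap of -2.2 kcal/mol before the change and of -1.8 kcal/mol after, a move of 0.4 kcal/mol.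

Taking the counted pairs of the class together, 354 pairs of 297 reactions, 8.6 kcal/mol is the median size of a barrier's move and 0.4 kcal/mol that of a gap's; eight of ten gaps move by 0.8 kcal/mol or less; 214 of the pairs have a gap that is called at B3LYP/def2-SVP: at B3LYP-D3(BJ)/def2-SVP the order is kept in 196 of these, turned round in 2 and too close to call in 16; this pair is one of those counted.

Where a further pair of the class comes in, the gap at B3LYP/def2-SVP carries over to B3LYP-D3(BJ)/def2-SVP as it is, within 0.8 kcal/mol in eight cases of ten; against a gap's 0.4 kcal/mol, a barrier's own median move is 8.6 kcal/mol: twice as much or more; these numbers leave aside how near either level comes to the truth.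

The gap of this pair moves by 0.4 kcal/mol, which lies within the 0.8 kcal/mol that covers eight cases of ten; the methyl member has the lower barrier at B3LYP/def2-SVP and at B3LYP-D3(BJ)/def2-SVP alike: the order holds.

How often such an estimate holds was counted on some computed cases of the class; for further cases it may hold less often.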